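`C[C:2]1=[C:4](F)[CH2:6][N:5]=[N:1][CH2:3]1>>C[C:2]([C:4](F)=[CH2:6])=[CH2:3].[N:5]#[N:1]`

`C[C:2]1=[C:4](c2ccc(C#N)cc2)[CH2:6][N:5]=[N:1][CH2:3]1>>C[C:2]([C:4](c1ccc(C#N)cc1)=[CH2:6])=[CH2:3].[N:5]#[N:1]`

Read from left to right, both reactions drawn here are of one class: each is a retro-Diels-Alder loss of dinitrogen from a 3,6-dihydropyridazine to a diene.

The same six-membered ring stands in the fluoro member and in the 4-cyanophenyl member: four carbon atoms and two nitrogen atoms, joined in the sequence C2, C4, C6, N5, N1, C3 and back to C2. Each ring has two double bonds, one between C2 and C4 and one between N1 and N5. A methyl group sits on C2, and C3 and C6 are methylene carbons, each bonded to one nitrogen atom. In both members two bonds break, C6-N5 and C3-N1, and no bond forms between atoms that were unbonded. As drawn, N1-N5 rises to a triple bond, C6-C4 and C2-C3 each rise to a double bond, and C4-C2 drops to a single bond.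

The members differ in one group, the one on C4. In the fluoro member C4 bears a fluorine atom; in the 4-cyanophenyl member it bears a benzene ring, with a cyano group on the ring carbon opposite the point of attachment. Neither breaking bond ends on C4, but C4 is bonded to C6, which loses its bond to N5, and C4 stands in both C6-C4 and C4-C2. The group therefore sits on an atom whose drawn double bond changes partner, next to an atom that loses a bond.

Each reaction gives two products. N1 and N5 leave as dinitrogen. The four ring carbons make an open chain, C3, C2, C4, C6: a diene with methylene ends at C3 and C6, the methyl group on C2 and the varied group on C4.

Either member's barrier starts from the reactant at its lowest located minimum; every barrier below is an electronic energy at B3LYP-D3(BJ)/def2-SVP; at 1.0 kcal/mol or less a gap counts as too close to call; no structure is optimised anew in the solvent model: the geometries are the gas-phase ones.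

The barriers in the gas phase are 10.7 kcal/mol for the fluoro member and 11.4 kcal/mol for the 4-cyanophenyl member, a gap of 0.7 kcal/mol: too close to call.

In a conductor-like polarizable continuum model of acetonitrile one finds a barrier of 12.5 kcal/mol for the fluoro member and of 13.7 kcal/mol for the 4-cyanophenyl member, a gap of 1.2 kcal/mol with the fluoro member as the lower.

The barriers move by +1.8 kcal/mol for the fluoro member and by +2.3 kcal/mol for the 4-cyanophenyl member between the gas phase and the conductor-like model of acetonitrile: the gap (the 4-cyanophenyl member's barrier less the fluoro member's) goes from +0.7 kcal/mol to +1.2 kcal/mol and so moves by 0.5 kcal/mol.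

Among 315 counted pairs that 253 reactions of the class form, by size, the median move is 1.9 kcal/mol for a barrier and 0.4 kcal/mol for a gap, and eight gaps of ten move by 0.8 kcal/mol or less; of the 144 pairs whose gap is called in the gas phase, the order is kept in the conductor-like model of acetonitrile by 124, turned round by 1 and too close to call for 19; the count holds this pair too.

For a further pair of this class, the gap in the gas phase carries over to the conductor-like model of acetonitrile as it is, within 0.8 kcal/mol in eight cases of ten; the barriers themselves move at least twice as far: 1.9 kcal/mol in the median against 0.4 kcal/mol; how true the continuum model is lies outside these numbers.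

The gap of this pair moves by 0.5 kcal/mol, which lies within the 0.8 kcal/mol of eight in ten; and an order that cannot be called in the gas phase is called in the conductor-like model of acetonitrile: the lower barrier is the fluoro member's.

How often such an estimate holds was counted on some computed cases of the class; for further cases it may hold less often.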